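Question: for the cycloaddition `CC(=O)[N-:6][N+:4](C)=[CH2:7].CN(C)[CH:1]=[CH2:5]>>CC(=O)[N:6]1[N:4](C)[CH2:7][C@H:1](N(C)C)[CH2:5]1`, what would a reader of the bare structures say about the barrier, the two forming bonds and the position of the transition state, and what does the calculation give on each point?

The forecaster could see the two drawn reactants, the drawn product, the list of bonds that change, the method and the medium. It could see no energy, no optimised geometry and no bond order. To fix the names, partner A is `[CH2:7]=[N+:4](C)[N-:6]C(C)=O`, which bears N4, N6 and C7, and partner B is `[CH2:5]=[CH:1]N(C)C`, which bears C1 and C5. As drawn, N6 carries a formal negative charge and an acetyl group, N4 carries a formal positive charge and a methyl group, and C7 is a terminal methylene group. In the other molecule C1 bears the dimethylamino group and C5 is the terminal methylene carbon. C7-C1 forms and N6-C5 forms. The product as drawn holds a five-membered ring with two neighbouring nitrogen atoms.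

The forecaster reasoned that the dimethylamino group pushes electron density onto the terminal carbon of the alkene. It thought that the acetyl group and the positive nitrogen leave the methylene end of the dipole short of electrons. To the forecaster the natural pairing would therefore join these two ends, whereas the path asked about would join them the other way round. The forecaster expected this inverted match to push the barrier up. It also expected a strong release of energy, since two pi bonds would be traded for two sigma bonds. The forecaster concluded that the two effects should leave the transition state at the midpoint of the path, that is, central. On the lengths, the forecaster argued that neither new bond would enjoy a clean pairing of nucleophile and electrophile, so the two distances should differ only somewhat. It expected the carbon-carbon contact to be the shorter one, since the amino-bearing carbon could take up some positive character. It expected the nitrogen-carbon contact to be the longer one, since the acyl-bearing nitrogen would meet a carbon that should not welcome a nucleophile.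

Now the calculation, beginning with geometry. The endo saddle point has a C7-C1 distance of 2.17 Å at the transition state. On this carbon-carbon contact, the forecast of 2.20 Å for C7-C1 was 0.03 Å too long, which counts as a hit. The second contact of the same structure appears as an N6-C5 distance of 2.20 Å. The forecast of 2.35 Å for N6-C5 was 0.15 Å too long, which counts as a hit. For scale, the closed ring shows a C7-C1 distance of 1.55 Å at the product end of the path and an N6-C5 distance of 1.47 Å.

The next question is how high the saddle point lies. A word on conventions comes in here: what follows is electronic energy at ωB97M-V/def2-TZVP on geometries from B3LYP-D3(BJ)/def2-SVP in the gas phase wherever nothing else is named, with each barrier counted from the separated molecules. On the geometry method itself the optimised structures yield a barrier in electronic energy above the separated molecules at B3LYP-D3(BJ)/def2-SVP in the gas phase that comes to 13.9 kcal/mol. This value can be taken apart. Reaching the saddle point asks for 17.2 kcal/mol of electronic energy to distort partner A into its transition-state shape at B3LYP-D3(BJ)/def2-SVP in the gas phase. It also asks for 11.3 kcal/mol of electronic energy to distort partner B into its transition-state shape at B3LYP-D3(BJ)/def2-SVP in the gas phase. Against these costs stands an electronic interaction energy of -14.7 kcal/mol between the two distorted partners at the transition state at B3LYP-D3(BJ)/def2-SVP in the gas phase. The ring closure as a whole comes with a reaction energy in electronic energy between the separate, relaxed molecules of the two sides at ωB97M-V/def2-TZVP//B3LYP-D3(BJ)/def2-SVP in the gas phase that comes to -42.4 kcal/mol. With the refined energies the calculation finds a barrier in electronic energy above the separated molecules at ωB97M-V/def2-TZVP//B3LYP-D3(BJ)/def2-SVP in the gas phase that comes to 19.4 kcal/mol. As to this height, the blind forecast of 18.0 kcal/mol for the barrier in electronic energy above the separated molecules at ωB97M-V/def2-TZVP//B3LYP-D3(BJ)/def2-SVP in the gas phase was 1.4 kcal/mol too low, which counts as a hit.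

What remains is where along the path the saddle point sits. For this, by bond order is meant the Wiberg bond order in the IAO basis, by charge the IAO charge, at B3LYP-D3(BJ)/def2-SVP. The two new contacts carry a C7-C1 bond order of 0.39 at the transition state and an N6-C5 bond order of 0.33. The other two bonds that change show a C7-N4 bond order of 1.35 and a C1-C5 bond order of 1.47. Expressed as progress, on average the two forming bonds stand at 37% of their change in bond order. Regarding the position, the blind forecast that the transition state would be central does not hold: the saddle point is early.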